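What could the forecaster see, and what lay outside its view? It had the structures, the bonds that change, the level and the medium of the calculation, and it had no number of any kind. The reaction before it was `O=[N:7][CH2:3][CH:5](O)[CH3:2]>>O[CH:5]=[CH2:3].O=[N:7][CH3:2]`.

Read from the drawing, the reactant `[CH3:2][CH:5](O)[CH2:3][N:7]=O` is a short chain: N7 carries the oxygen of the nitroso group and is bonded to C3, C3 is bonded to C5, and C5 bears the hydroxyl group and the methyl carbon C2. On the right stand `[CH2:3]=[CH:5]O` and `[CH3:2][N:7]=O`. C2-N7 forms, C5-C2 breaks and C3-N7 breaks, while C5-C3 rises to a double bond. The reacting atoms N7, C3, C5 and C2 make up a ring of four atoms at the transition state.

From this the forecaster pictured a methyl group carried with its bonding pair across that ring. The forecaster reasoned that the methyl carbon would struggle to keep good overlap with C5 and N7 at once. It thought that the hydroxyl group on C5 would help a little, and that the nitrogen would be a reasonable acceptor. It judged that the step would be somewhat endothermic. The forecaster concluded that the barrier would lie in the range of forbidden-like four-center shifts. The forecaster expected both breaking bonds to be stretched at the transition state. It reasoned that C5-C2 would be the longer of the two because the methyl group would be pushed toward nitrogen and carbon-carbon bonds would be longer to begin with. The forecaster concluded that an endothermic and synchronous exchange would have a central transition state.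

Each of these claims needs its own number, and what has to be known first is the height of the climb. Before any comparison, the reader must know what an energy means here: unless something else is named, an energy here is an electronic energy at ωB97M-V/def2-TZVP on geometries from B3LYP-D3(BJ)/def2-SVP in the gas phase, and a barrier is counted from the minimum at the reactant end of the path. On the geometries optimised at B3LYP-D3(BJ)/def2-SVP, the saddle point's and those of the minima on both sides, the barrier in electronic energy above the minimum at the reactant end of the path in the gas phase comes to 63.2 kcal/mol at B3LYP-D3(BJ)/def2-SVP, 72.2 kcal/mol at M06-2X/def2-TZVP and 72.8 kcal/mol at ωB97M-V/def2-TZVP. The blind forecast of 68.0 kcal/mol for the barrier in electronic energy above the minimum at the reactant end of the path at ωB97M-V/def2-TZVP//B3LYP-D3(BJ)/def2-SVP in the gas phase was 4.8 kcal/mol too low. What does the step cost from end to end? The step carries a reaction energy of 16.3 kcal/mol in electronic energy between the minima at the two ends of the path at ωB97M-V/def2-TZVP//B3LYP-D3(BJ)/def2-SVP in the gas phase.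

Next comes a question of geometry: how far apart are the atoms at the saddle point? Take the bond that loses the methyl carbon. The optimised structures have C5-C2 measuring 1.52 Å at the reactant end of the path and C5-C2 measuring 2.29 Å at the transition state. The forecast of 2.15 Å for C5-C2 was 0.14 Å too short, which counts as a hit.

The second breaking bond needs the same two points on the path. Here the calculation shows C3-N7 measuring 1.48 Å at the reactant end of the path and C3-N7 measuring 1.64 Å at the transition state. The forecast of 2.05 Å for C3-N7 was 0.41 Å too long.

What of the bond that has to form? The computed geometry has C2-N7 measuring 2.00 Å and C2-N7 measuring 1.47 Å at the product end of the path.

Can a second measure be brought in? The charges are IAO charges and the bond orders are of Wiberg's kind, in the IAO basis, at B3LYP-D3(BJ)/def2-SVP. How far has each bond come at the top of the climb? The calculation has a C5-C2 bond order of 0.32 at the transition state and a C3-N7 bond order of 0.77. Beside them stand a C2-N7 bond order of 0.49 and a C5-C3 bond order of 1.15. C5-C2 has made 68% of its change in bond order, and C3-N7 has made 23% of its change in bond order. C2-N7 has made 48% of its change in bond order. The three forming and breaking bonds have made 46% of their change in bond order on average, with a synchronicity of 0.75 at the transition state. With C5-C2 well ahead of C3-N7, the exchange is less synchronous than the forecaster expected.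

Does the path break into parts? Along the path the bonds change in one stage, and along the path C5-C2 changes before C3-N7. At the transition state, C2-N7 is further along than C3-N7.

One question stays open: where does the saddle point sit between the two ends of the path? The blind forecast that the transition state would be central holds: the transition state is central.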